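`C[C@H:7]1[CH:9]=[C:5](C2CCC2)[CH2:2][S:8]1(=O)=O>>C/[CH:7]=[CH:9]/[C:5](C1CCC1)=[CH2:2].O=[S:8]=O`

`CC(=O)[C:5]1=[CH:9][C@H:7](C)[S:8](=O)(=O)[CH2:2]1>>CC(=O)[C:5](/[CH:9]=[CH:7]/C)=[CH2:2].O=[S:8]=O`

One class holds both reactions shown: taken from left to right as drawn, either one is a cheletropic loss of sulfur dioxide from a 3-sulfolene to a diene.

The single change between the two structures is the group on C5: a cyclobutyl ring in the cyclobutyl member, an acetyl group in the acetyl member. The left-hand side of each reaction is one molecule, a five-membered ring of C7, C9, C5, C2 and S8, with a methyl group on C7 and two oxygen atoms on S8. The right-hand side is two molecules: an open-chain diene and sulfur dioxide, which holds S8. In both members, C7-S8 and C2-S8 break, and the ring is gone. C7-C9 rises to a double bond, C5-C2 rises to a double bond, and C9-C5 drops to a single bond. The changed group stands on C5 on both sides. C5 is an end of C9-C5 and of C5-C2, so the group sits on an atom whose bonds change. The two bonds that break do not end at C5: it is next to C2, an end of C2-S8, and C9 links it to C7, an end of C7-S8.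

Both reaction energies are defined alike: the difference between the separate, relaxed molecules of the two sides, with the left-hand side subtracted; structures are not part of the comparison: reactants and products are those optimised at B3LYP-D3(BJ)/def2-SVP for both levels; two reaction energies within 1.0 kcal/mol of each other are too close to call; otherwise the more negative one is named as the lower; the reaction energies compared are electronic ones, for the gas phase.

For the reaction energy at M06-2X/def2-TZVP the calculation returns 17.9 kcal/mol for the cyclobutyl member and 19.4 kcal/mol for the acetyl member, so that the cyclobutyl member lies 1.5 kcal/mol lower.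

The reaction energies at ωB97M-V/def2-TZVP are 18.8 kcal/mol (the cyclobutyl member) and 20.2 kcal/mol (the acetyl member): the cyclobutyl member is lower in reaction energy by 1.4 kcal/mol.

The acetyl member's reaction energy less the cyclobutyl member's equals the energy of an exchange on paper, in which the acetyl member's reaction runs forwards and the cyclobutyl member's backwards.

The cyclobutyl member's reaction energy shifts by +0.9 kcal/mol between M06-2X/def2-TZVP and ωB97M-V/def2-TZVP; the acetyl member's shifts by +0.8 kcal/mol; with its sign, the difference is +1.5 kcal/mol before and +1.4 kcal/mol after the change, 0.1 kcal/mol apart.

From 293 reactions of this class 397 pairs were formed and counted: the median sizes are 0.9 kcal/mol for the shift of a reaction energy and 0.2 kcal/mol for the change of a difference; in eight pairs out of ten the change stays at 0.5 kcal/mol or less; 300 pairs can be ranked at M06-2X/def2-TZVP, and at ωB97M-V/def2-TZVP the ranking is unchanged in 285, reversed in none and lost, as too close, in 15; that count includes this pair.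

Looking ahead to the next pair of this class, the difference at ωB97M-V/def2-TZVP can be put equal to the one at M06-2X/def2-TZVP, a rule that is off by 0.5 kcal/mol or less eight times out of ten; of the 300 ranked pairs the ranking survives in 285; single reaction energies are shifted at least twice as much, 0.9 kcal/mol against 0.2 kcal/mol in the median; the 0.5 kcal/mol reflects how the differences scatter, not how accurate either level is.

In this pair the difference changes by 0.1 kcal/mol, within the rule's 0.5 kcal/mol; at M06-2X/def2-TZVP as at ωB97M-V/def2-TZVP, the lower reaction energy belongs to the cyclobutyl member.

How often such an estimate holds was counted on some computed cases of the class; for further cases it may hold less often.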